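In `C[CH:1](C)[NH:4][CH2:7]O>>C[C-:1](C)/[NH+:4]=[CH:7]\O.[H][H]` the bond H1-H7 forms, and the bonds C1-H1 and C7-H7 break. In this step, as in every member of its class, a hydrogen-hydrogen bond forms, two carbon-hydrogen bonds break and a carbon-nitrogen single bond becomes a double bond; the members are steps that start from one molecule, all from two public data sets and recomputed here. For the class it counts which bonds change and which of them share an atom, nothing else in the molecule; no member has more than 7 non-hydrogen atoms. The reactant `C[CH:1](C)[NH:4][CH2:7]O` is an open chain of six non-hydrogen atoms, with no ring and no formal charge, in which N4 links two carbons and carries one hydrogen of its own. C1 is the methine carbon on one side of that nitrogen: besides N4 it bears two methyl groups and H1, its single hydrogen. C7 is the methylene carbon on the other side: besides N4 it bears a hydroxyl group, H7 and a further hydrogen that has no label. H1 and H7 thus start on different carbons, and both of those carbons are bonded to N4. The two named hydrogens end as the molecule `[H][H]`, which has no other atoms. The second product, `C[C-:1](C)/[NH+:4]=[CH:7]\O`, is drawn with two formal charges on neighbouring atoms: C1 now bears a negative charge and no hydrogen, while N4 bears a positive charge and a double bond to C7, and C7 now carries one hydrogen beside its hydroxyl group. In this class one molecule passes through the saddle point; level, geometries and harmonic frequencies: B3LYP-D3(BJ)/def2-SVP; an ideal gas, 298.15 K, 1 atm; barriers count from the minimum at the reactant end of the path. To reach a free energy of activation the electronic barrier is corrected for zero-point energy, for thermal enthalpy and, through minus the temperature times its change, for entropy. -5.2 kcal/mol: that is the correction of this step, whose barrier is 68.1 kcal/mol in electronic energy and 62.9 kcal/mol in free energy. Four in five of 40 counted steps of the class show a correction from -6.7 kcal/mol to -4.6 kcal/mol, median -5.8 kcal/mol; this step's correction lies inside that range. To estimate a further step of this class, take 5.8 kcal/mol off its electronic barrier and expect to be within 1.2 kcal/mol, as for at least four in five counted steps. What the median correction gives here, 62.3 kcal/mol, misses the computed 62.9 kcal/mol by 0.6 kcal/mol: inside the margin. On the same geometries the more reliable ωB97M-V/def2-TZVP gives this step an electronic barrier of 78.5 kcal/mol.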